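`[H]/N=[C:9](/C)[CH2:6]CC.C[OH:4]`

Bonds C6-H4 and C9-O4 have to be made and bonds H4-O4 and C6-C9 have to be broken, and you can read all four off the labels in `[H]/N=[C:9](/C)[CH2:6]CC.C[OH:4]>>[H]/N=[C:9](/C)[O:4]C.CC[CH3:6]`. The steps of one class all share one pattern of changing bonds between the same elements; in this step a carbon-hydrogen bond forms, a carbon-oxygen bond forms, a carbon-carbon bond breaks and a hydrogen-oxygen bond breaks; the members are steps that start from two molecules, taken from a public data set and computed anew. The sorting looks at the changing bonds and at which of them share an atom, at nothing beyond in the molecules; the members hold up to 10 non-hydrogen atoms. Now read the drawing with me, atom by atom. Which molecule carries C9? It is an imine, and C9 is the carbon of its imine group: you see a double bond to a nitrogen that bears a hydrogen, a methyl group, and a single bond to C6. And what is C6? It is the methylene end of a propyl chain, with two hydrogens and an ethyl group of its own. The partner is methanol, in which O4 bears a methyl group and H4. Neither molecule carries a formal charge. Where do the two atoms of the partner go? H4 goes to C6, and O4 goes to C9. What is new in the products, then? In methyl acetimidate, C9 bears a methoxy group through O4 in the place of the chain. In propane, C6 bears a third hydrogen, the former H4, as a terminal carbon. At the saddle point, you have C6, C9, O4 and H4 in a ring of four atoms. Both barriers are electronic energies in the gas phase, counted from the separated molecules, on geometries from B3LYP-D3(BJ)/def2-SVP. This step's barrier reads 71.1 kcal/mol at B3LYP-D3(BJ)/def2-SVP and 80.7 kcal/mol at ωB97M-V/def2-TZVP, a move by +9.6 kcal/mol. Eight of ten of the 69 steps of its class computed alike show a move between +6.8 kcal/mol and +10.3 kcal/mol, with a median of +8.8 kcal/mol: this step lies inside that span. An estimate for a next step of the class computed alike: its barrier at B3LYP-D3(BJ)/def2-SVP and the class's median on top, 2.0 kcal/mol either way, for the barrier at ωB97M-V/def2-TZVP; eight of ten or more of the counted steps bear that out. If nothing is added, this step's barrier at B3LYP-D3(BJ)/def2-SVP is 9.6 kcal/mol off the one at ωB97M-V/def2-TZVP; once the median is added the distance is 0.8 kcal/mol (the sum: 79.9 kcal/mol): within the allowance. The 69 steps counted include this step.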